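`O=c1o[cH:7][c:2](-c2ccccc2)[cH:3][cH:5]1.[CH:4]#[CH:1]>>O=C1O[C@H:7]2[C:2](c3ccccc3)=[CH:3][C@@H:5]1[CH:4]=[CH:1]2`

`O=c1o[cH:7][c:2](-c2ccccc2)[cH:3][cH:5]1.OC[C:4]#[CH:1]>>O=C1O[C@@H:7]2[C:2](c3ccccc3)=[CH:3][C@H:5]1[C:4](CO)=[CH:1]2`

The two reactions shown share their class: either one, taken from left to right as drawn, is a Diels-Alder reaction of a 2-pyrone with an alkyne.

The hydrogen member and the hydroxymethyl member start from the same left-hand molecule, a six-membered pyrone ring that runs from the carbonyl carbon through the ring oxygen to C7, C2, C3 and C5, with a phenyl group on C2. The other molecule on the left-hand side is a terminal alkyne, with C4 triply bonded to C1. The right-hand side of each reaction is one bicyclic molecule. It has two bonds that the left-hand side lacks, C5-C4 and C7-C1. These close a ring of six carbon atoms, C5, C3, C2, C7, C1 and C4, and the carbonyl carbon and ring oxygen now form a two-atom bridge between C5 and C7. No bond breaks. Drawn with alternating bonds, the pyrone has double bonds at C2-C7 and C5-C3, and each drops to a single bond. C3-C2 rises to a double bond, and the triple bond C4-C1 becomes a double bond. The one changed group is the substituent on C4: a hydrogen atom in the hydrogen member and a hydroxymethyl group in the hydroxymethyl member. On the left-hand side it sits on the alkyne carbon C4. On the right-hand side it sits on that same atom, which now carries the new bond C5-C4 and a double bond to C1. The group therefore stands directly on an atom whose bonds change, and its oxygen lies further off, two bonds from C4.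

The four reaction energies are electronic energies, computed at B3LYP-D3(BJ)/def2-SVP; lower means more negative or less positive, and a lower member is named only where the two differ by more than 1.0 kcal/mol; the four numbers rest on the structures optimised in the gas phase; a reaction energy is, for both members, the difference between the separate, relaxed molecules of the two sides, left-hand side subtracted from right-hand side. In the gas phase the reaction energy of the hydrogen member is -40.3 kcal/mol and that of the hydroxymethyl member -42.0 kcal/mol; the difference comes to 1.7 kcal/mol, and the lower value belongs to the hydroxymethyl member. For the reaction energy in a conductor-like polarizable continuum model of acetonitrile the calculation returns -38.2 kcal/mol for the hydrogen member and -40.5 kcal/mol for the hydroxymethyl member: the hydroxymethyl member is lower in reaction energy by 2.3 kcal/mol. The hydroxymethyl member's reaction energy less the hydrogen member's equals the energy of an exchange on paper, in which the hydroxymethyl member's reaction runs forwards and the hydrogen member's backwards. From the gas phase to the conductor-like model of acetonitrile, +2.1 kcal/mol is the shift of the hydrogen member's reaction energy and +1.5 kcal/mol that of the hydroxymethyl member's; the difference reads -1.7 kcal/mol in the gas phase and -2.3 kcal/mol in the conductor-like model of acetonitrile and so changes by 0.6 kcal/mol. For this class the count runs over 533 pairs, which draw on 315 reactions: 0.5 kcal/mol is the median size of a difference's change, 2.0 kcal/mol that of a reaction energy's shift; in eight pairs out of ten the change is 0.9 kcal/mol or less; a lower member is named in the gas phase in 414 pairs; in the conductor-like model of acetonitrile that member stays lower in 383, gives way in none, and the call is too close in 31; that count includes this pair. On a further pair from this class, take the difference as it stands in the gas phase and use that value in the conductor-like model of acetonitrile: eight pairs out of ten stay within 0.9 kcal/mol; the ranking is kept in 383 of 414 ranked pairs; one reaction energy alone shifts by 2.0 kcal/mol in the median, at least double the 0.5 kcal/mol of a difference; whether the continuum model is right in itself, these counts do not say. This pair: a change of 0.6 kcal/mol in the difference, within the 0.9 kcal/mol that covers eight pairs in ten; in the gas phase as in the conductor-like model of acetonitrile, the lower reaction energy belongs to the hydroxymethyl member.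

How often such an estimate holds was counted on some computed cases of the class; for further cases it may hold less often.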